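Which bonds have to be made, and which broken, in `O=c1o[cH:4][cH:9][cH:8][cH:7]1.Fc1c(F)c(F)c([CH:6]=[CH2:2])c(F)c1F>>O=C1O[C@H:4]2[CH:9]=[CH:8][C@@H:7]1[CH2:2][C@H:6]2c1c(F)c(F)c(F)c(F)c1F`?

As drawn, from left to right, this step is a Diels-Alder reaction of a 2-pyrone with an alkene.

What are the two molecules? The pyrone `O=c1[cH:7][cH:8][cH:9][cH:4]o1` is a six-membered ring of five carbon atoms and one oxygen atom. The ring oxygen is bonded to C4 and to a carbonyl carbon, and that carbonyl carbon is bonded to C7. C9 and C8 link C4 to C7 along the remaining edge of the ring. The alkene `[CH2:2]=[CH:6]c1c(F)c(F)c(F)c(F)c1F` has C2 as a methylene end, and C6 bears one hydrogen and a benzene ring with five fluorine atoms.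

Where do the double bonds of the ring lie? Written with alternating bonds, the pyrone has double bonds at C9-C4 and C7-C8, with a single bond at C8-C9 between them. The alkene has its double bond at C2-C6.

Which bonds are made? C7-C2 forms, and C4-C6 forms. The methylene end C2 bonds to C7, the ring carbon next to the carbonyl carbon. C6, with its fluorinated ring, bonds to C4, the ring carbon next to the ring oxygen.

Which bonds are broken? In the drawn structures, no bond breaks outright. Four bonds change their order. C2-C6 drops to a single bond. C7-C8 drops to a single bond. C9-C4 drops to a single bond. C8-C9 rises to a double bond.

What is new in the product `O=C1O[C@H:4]2[CH:9]=[CH:8][C@@H:7]1[CH2:2][C@H:6]2c1c(F)c(F)c(F)c(F)c1F`? It holds a six-membered carbon ring, C4, C9, C8, C7, C2 and C6, with one double bond, at C8-C9. The ester group spans this ring from C4 to C7, which makes C4 and C7 bridgeheads. C4 now bears the ring oxygen and one hydrogen, C7 the carbonyl carbon and one hydrogen, and C2 two hydrogens, while C6 bears the fluorinated ring and one hydrogen.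

Both barriers count from the separated molecules, at B3LYP-D3(BJ)/def2-SVP, with geometries and harmonic frequencies of that level, as ideal gases at 298.15 K and 1 atm each; in this class two molecules meet at the saddle point. Added here are the changes in zero-point energy and thermal enthalpy and the entropy term, which is minus the temperature times the change in entropy. A correction of +15.1 kcal/mol leads from 15.5 kcal/mol in electronic energy to 30.6 kcal/mol in free energy. Two molecules become one unit at the saddle point, so free motion turns into vibration: the entropy term alone comes to +14.5 kcal/mol. In the 34 reactions counted for this class the median correction is +15.5 kcal/mol, four in five from +14.8 kcal/mol to +16.1 kcal/mol; here it lies inside that range. What to try on a further reaction of the class: add 15.5 kcal/mol, allow a margin of 0.7 kcal/mol; at least four cases in five stayed inside that. Here: 15.5 kcal/mol plus 15.5 kcal/mol makes 31.0 kcal/mol, against 30.6 kcal/mol computed: 0.4 kcal/mol apart, inside the margin.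

How often such an estimate holds was counted on some computed cases of the class; for further cases it may hold less often.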